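`COC(=O)c1ccc(/[CH:3]=[CH:2]/[CH2:6][S:7][C:1]#[N:4])cc1>>COC(=O)c1ccc([C@H:3]([CH:2]=[CH2:6])[N:4]=[C:1]=[S:7])cc1`

`C/[CH:3]=[CH:2]/[CH2:6][S:7][C:1]#[N:4]>>C[C@@H:3]([CH:2]=[CH2:6])[N:4]=[C:1]=[S:7]`

The pair shown is made of two reactions of a single class: from left to right as drawn, a [3,3]-sigmatropic rearrangement of an allylic cyanate or thiocyanate to an isocyanate or isothiocyanate each time.

The single change between the two structures is the group on C3: a 4-(methoxycarbonyl)phenyl group in the 4-(methoxycarbonyl)phenyl member, a methyl group in the methyl member. On the left-hand side of each reaction stands an open-chain allylic thiocyanate: C3 is double-bonded to C2, C2 is joined to the methylene carbon C6, C6 to S7, S7 to C1, and C1 is triple-bonded to N4. On the right-hand side of each stands an allylic isothiocyanate. In both members the N4-C3 bond is new on that side and the S7-C6 bond is gone. C2-C3 drops to a single bond, and C6-C2 rises to a double bond, with C6 as a terminal methylene end. C1-S7 rises to a double bond, and N4-C1, triple on the left-hand side, is double on the right-hand side. The changed group sits directly on C3, an atom whose bonds change, on both sides. On the left-hand side C3 bears the group, one hydrogen and the double bond to C2; on the right-hand side it bears the group, one hydrogen, N4 and C2. In the 4-(methoxycarbonyl)phenyl member a carbon of the benzene ring is the atom bonded to C3, and the ester group stands further off, at the ring position opposite that carbon.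

The four numbers rest on the structures optimised in the gas phase; for both members the reaction energy is taken between the reactant and the product, each at its lowest located minimum, right-hand side less left-hand side; neither the kind of energy nor the level changes: each number is an electronic reaction energy at B3LYP-D3(BJ)/def2-SVP; which member has the lower, that is the more negative, reaction energy is said only for differences above 1.0 kcal/mol.

In the gas phase the reaction energy of the 4-(methoxycarbonyl)phenyl member is -6.3 kcal/mol and that of the methyl member -10.2 kcal/mol: a difference of 3.9 kcal/mol, and the methyl member lies lower.

The reaction energies in a conductor-like polarizable continuum model of acetonitrile are -2.8 kcal/mol (the 4-(methoxycarbonyl)phenyl member) and -7.8 kcal/mol (the methyl member); the difference comes to 5.0 kcal/mol, and the lower value belongs to the methyl member.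

The methyl member's reaction energy less the 4-(methoxycarbonyl)phenyl member's equals the energy of an exchange on paper, in which the methyl member's reaction runs forwards and the 4-(methoxycarbonyl)phenyl member's backwards.

From the gas phase to the conductor-like model of acetonitrile, +3.5 kcal/mol is the shift of the 4-(methoxycarbonyl)phenyl member's reaction energy and +2.4 kcal/mol that of the methyl member's: the difference goes from -3.9 kcal/mol to -5.0 kcal/mol, a change of 1.1 kcal/mol.

For 205 pairs from 147 reactions of the class, 0.5 kcal/mol is the median size of a difference's change, 2.8 kcal/mol that of a reaction energy's shift; in eight pairs out of ten the change is 1.0 kcal/mol or less; for the 151 pairs that can be ranked in the gas phase, the ranking in the conductor-like model of acetonitrile is the same in 136, reversed in none and too close to call in 15; this pair is part of that count.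

Looking ahead to the next pair of this class, the difference in the gas phase serves as the estimate in the conductor-like model of acetonitrile, to within 1.0 kcal/mol eight times out of ten; the ranking is kept in 136 of 151 ranked pairs; for a single reaction energy the median shift is 2.8 kcal/mol, two times the difference's 0.5 kcal/mol or more; the counts compare one setting with the other and give no verdict on the continuum model.

This pair's own difference changes by 1.1 kcal/mol between the two settings, outside the rule's 1.0 kcal/mol; the ranking is the same both times: the methyl member lies lower in the gas phase and in the conductor-like model of acetonitrile.

How often such an estimate holds was counted on some computed cases of the class; for further cases it may hold less often.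

The gas-phase reaction energies are better taken from ωB97M-V/def2-TZVP, which on the same geometries gives -0.7 kcal/mol for the 4-(methoxycarbonyl)phenyl member and -3.1 kcal/mol for the methyl member. In acetonitrile that makes +2.8 kcal/mol for the 4-(methoxycarbonyl)phenyl member, which is uphill, not downhill.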